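On seeing `C[CH:4](C)[CH:2](N)[CH:9]=O`, the forecaster thought of a fragmentation through a small ring of reacting atoms. The drawn structures say what has to change. In the reactant C9, the carbon of the aldehyde group, is bonded to C2, which bears the amino group, and C2 is bonded to C4, which bears two methyl groups and H4. On the product side stand `C[C:4](C)=[CH:2]N` and `O=[CH2:9]`. Between these pictures C2-C9 breaks, C4-H4 breaks, C9-H4 forms, and C2-C4 rises to a double bond. The reacting atoms C9, C2, C4 and H4 form a ring of four atoms at the transition state.

The forecaster reasoned that a ring this small would allow only poor orbital overlap, so that the barrier should be high. It expected the amino group to ease the barrier somewhat, since its lone pair could support positive charge arising on C2 and could conjugate with the emerging double bond. The forecaster argued that the two methyl groups would stabilise the developing alkene and weaken the bond from C4 to H4, and it therefore guessed a value at the bottom of its range for eliminations of this type. For the geometry, the forecaster pictured the aldehyde fragment as almost detached from C2 and turned toward H4, so that C2-C9 should be strongly stretched. The forecaster thought that H4 would be only partly removed from C4, with C4-H4 expected not far from its length in the reactant. From a heavy-atom bond assumed to be largely broken and a hydrogen in flight, the forecaster concluded that the transition state would be late.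

The RGD1 data set gives the saddle point and the energies: electronic energies at B3LYP-D3/TZVP in the gas phase, each side as the set optimised it, each molecule on its own. Ours, on the set's geometries, are the bond orders (Wiberg, IAO basis) and the IAO charges, at B3LYP-D3(BJ)/def2-SVP. The set assigned the saddle point to this reaction with a trained classifier, and it reports no path followed from it at a DFT level.

The geometry of the saddle point comes before the energies. For the carbon-carbon bond that breaks, the optimised structure has a C2-C9 distance of 1.70 Å at the transition state. The forecast of 2.25 Å for C2-C9 came out 0.55 Å too long. Its companion in the ring, the bond from C4 to the migrating hydrogen, shows a C4-H4 distance of 1.65 Å. On this length, the forecast of 1.30 Å for C4-H4 came out 0.35 Å too short. The hydrogen can also be placed relative to its two carbon partners: C9-H4 at the transition state, 1.22 Å, is shorter than C4-H4, 1.65 Å.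

The bond orders describe the same picture in another currency. Between the two breaking bonds, the bond order of C2-C9 at the transition state, 0.70, is larger than that of C4-H4, 0.22. Expressed as shares of each bond's change, C4-H4 stands at 76% of its change in bond order at the transition state, and C9-H4 stands at 70% of its change in bond order. For the carbon-carbon bond, C2-C9 stands at 27% of its change in bond order. The bond that becomes the alkene has a C2-C4 bond order of 1.09. A single figure for the ring is available as well: on average the three forming and breaking bonds stand at 58% of their change in bond order. As to the position of the saddle point between the two sides, the blind forecast that the transition state would be late does not hold: the transition state is central.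

The energies remain. The two products stand against the reactant with a 24.2 kcal/mol reaction energy. For the back reaction, the addition of `C=O` to `CC(C)=CN`, the data set implies a reverse barrier of 41.1 kcal/mol above the separate products. In the forward direction the fragmentation faces a 65.3 kcal/mol barrier above the reactant. Here the blind forecast of 78.0 kcal/mol for the barrier came out 12.7 kcal/mol too high.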